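The forecaster pictured a five-membered ring with two neighbouring carbonyl groups and asked which atoms should leave it. The step as drawn is `C[N:4]1[C:7](=[O:9])[C:2](=[O:5])[C:1](Cl)=[C:6]1Oc1ccccc1>>C/[N:4]=[C:6](\Oc1ccccc1)[C:1](Cl)=[C:2]=[O:5].[C-:7]#[O+:9]`. The step drawn here, read from left to right, is a loss of carbon monoxide from a pyrrole-2,3-dione to an imidoylketene.

What do the structures show? The ring of the reactant holds N4, C7, C2, C1 and C6. C7 carries O9 and is bonded to N4 and to C2. C2 carries O5. C1 carries the chlorine and stands double-bonded to C6, and C6 carries the phenoxy group. N4 carries the methyl group. Two bonds break, N4-C7 and C7-C2, and C7 leaves with O9 as carbon monoxide. In the open chain on the product side, N4-C6 rises to a double bond, C1-C6 drops to a single bond and C2-C1 rises to a double bond.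

Which of the two breaking bonds should give way the more? The forecaster reasoned that a bond between two carbonyl carbons should be the weakest in the ring. It expected C7-C2 to stretch the most. The forecaster argued that N4-C7 should be an amide-type bond with donation from the nitrogen lone pair. It expected that bond to be shorter and stronger and to stay only slightly stretched.

Where on the path should the saddle point lie? The forecaster expected it roughly midway between the two ends.

How high should it stand? The forecaster reasoned that a strong triple bond would be built in the leaving fragment. It expected a moderate barrier on that account.

Now the calculation, and the distances first. The path sets out from an N4-C7 distance of 1.40 Å at the reactant end of the path and a C7-C2 distance of 1.57 Å. The optimised transition state has an N4-C7 distance of 2.17 Å at the transition state. The forecast of 1.62 Å for N4-C7 was 0.55 Å too short. The other ring bond that breaks shows a C7-C2 distance of 2.24 Å. The forecast of 2.05 Å for C7-C2 was 0.19 Å too short. The guess that C7-C2 would stretch the most does not hold: it remains the longer of the two bonds, but N4-C7 has lengthened more.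

Bond orders are Wiberg bond orders in the IAO basis and charges are IAO charges, at B3LYP-D3(BJ)/def2-SVP. How far have the two breaking bonds come at the saddle point? The bond order of N4-C7 at the transition state, 0.26, and that of C7-C2, 0.25, are about the same. N4-C7 stands at 78% of its change in bond order at the transition state, and C7-C2 stands at 71% of its change in bond order. On average the two breaking bonds stand at 74% of their change in bond order. The same structure has a synchronicity of 0.95 at the transition state. The blind forecast that the transition state would be central does not hold: the saddle point is late.

What has happened to the rest of the ring at that point? The structure has N4-C6 with a bond order of 1.68 at the transition state, C1-C6 with a bond order of 1.09 and C2-C1 with a bond order of 1.48. The two oxygens are bonded with C7-O9 with a bond order of 2.37 and C2-O5 with a bond order of 1.99.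

And the charges on the atoms of the breaking bonds? The ring nitrogen carries a charge of -0.17 e on N4 at the reactant end of the path and a charge of -0.27 e on N4 at the transition state. The departing carbon carries a charge of 0.38 e on C7 at the reactant end of the path and a charge of 0.20 e on C7 at the transition state. The carbonyl carbon that remains in the chain carries a charge of 0.30 e on C2 at the reactant end of the path and a charge of 0.42 e on C2 at the transition state.

What motion carries the molecule across the saddle point? The structure has a single imaginary frequency of 195i cm-1. Of the stretching of the two breaking bonds in the imaginary mode, C7-C2 makes up 61%. The path runs in one stage.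

How high is the climb, and where does the path end? Energies are given in free energy (harmonic, 1 M) at ωB97M-V/def2-TZVP//B3LYP-D3(BJ)/def2-SVP in the gas phase, unless something else is named, and a barrier is counted from the reactant at its lowest located minimum. Between the two sides the calculation places an 18.6 kcal/mol reaction energy in free energy (harmonic, 1 M) between the separate, relaxed molecules of the two sides at ωB97M-V/def2-TZVP//B3LYP-D3(BJ)/def2-SVP in the gas phase. For the saddle point it gives a barrier in free energy (harmonic, 1 M) above the reactant at its lowest located minimum at ωB97M-V/def2-TZVP//B3LYP-D3(BJ)/def2-SVP in the gas phase that comes to 40.2 kcal/mol. The blind forecast of 31.0 kcal/mol for the barrier in free energy (harmonic, 1 M) above the reactant at its lowest located minimum at ωB97M-V/def2-TZVP//B3LYP-D3(BJ)/def2-SVP in the gas phase was 9.2 kcal/mol too low.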